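Before any calculation, the forecaster could see the two structures, the bonds that change, the level, the medium and the question asked. The forecaster could see no number from the calculation. The step as drawn is `CO[c:2]1[cH:7][cH:1]o[cH:9]1.COCC[CH:5]=[O:6]>>COCC[C@@H:5]1[C@@H:9]2O[C@@H:1]([CH:7]=[C:2]2OC)[O:6]1`. As drawn, from left to right, this step is a hetero-Diels-Alder reaction of a diene with a heterodienophile. Partner A is `CO[c:2]1[cH:7][cH:1]o[cH:9]1`, which bears C1, C2, C7 and C9, and partner B is `COCC[CH:5]=[O:6]`, which bears C5 and O6.

Partner A is a five-membered ring. Its ring oxygen lies between C1 and C9, C2 carries a methoxy group, and C7 joins C2 to C1. Partner B is an aldehyde with C5 and O6 as its carbonyl group, and a two-carbon chain on C5 ends in a methoxy group. Two bonds form in the step: C9-C5 joins a ring carbon to the carbonyl carbon, and C1-O6 joins the other carbon beside the ring oxygen to the carbonyl oxygen. The drawn product holds a new six-membered ring of C9, C2, C7, C1, O6 and C5, and the old ring oxygen bridges C1 and C9. In the drawing C2-C7 rises to a double bond, while C9-C2, C7-C1 and C5-O6 each drop to a single bond.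

The forecaster reasoned that the lone pair of the methoxy group would push electron density toward C9. It reasoned that C9 would be the most nucleophilic carbon of the ring and that C5 would be the electrophilic end of the carbonyl group. That pairing should leave the carbon-carbon bond C9-C5 shorter than the carbon-oxygen bond C1-O6 at the saddle point. The forecaster thought that the ring would give up stabilisation on reacting and that an aldehyde with no activating acceptor would be a weak partner. The forecaster judged that the methoxy group would help but that the electronic match would be moderate. The forecaster inferred its barrier from these handicaps and that help. The forecaster concluded that the transition state would lie around the middle of the path.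

How high is the climb? Unless something else is named, barriers are counted from the separated molecules and given in electronic energy, in the gas phase, at ωB97M-V/def2-TZVP//B3LYP-D3(BJ)/def2-SVP. Between the two sides of the step, the calculation finds a -5.1 kcal/mol reaction energy in electronic energy between the separate, relaxed molecules of the two sides at ωB97M-V/def2-TZVP//B3LYP-D3(BJ)/def2-SVP in the gas phase. One set of structures, the saddle point and the minima on both sides as optimised at B3LYP-D3(BJ)/def2-SVP, gives a barrier in electronic energy above the separated molecules in the gas phase of 17.4 kcal/mol at B3LYP-D3(BJ)/def2-SVP, 24.2 kcal/mol at B3LYP/6-31G(d), 19.6 kcal/mol at M06-2X/6-311+G(d,p), 22.1 kcal/mol at ωB97X-D/def2-TZVP and 19.6 kcal/mol at ωB97M-V/def2-TZVP. The blind forecast of 27.0 kcal/mol for the barrier in electronic energy above the separated molecules at ωB97M-V/def2-TZVP//B3LYP-D3(BJ)/def2-SVP in the gas phase turned out 7.4 kcal/mol too high.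

Next comes the pairing of the frontier orbitals. Partner A brings the HOMO of partner A at -5.9 eV at B3LYP-D3(BJ)/def2-SVP, and partner B brings the LUMO of partner B at -0.7 eV at B3LYP-D3(BJ)/def2-SVP. The gap from the HOMO of partner B to the LUMO of partner A at B3LYP-D3(BJ)/def2-SVP, 7.2 eV, is larger than the gap from the HOMO of partner A to the LUMO of partner B at B3LYP-D3(BJ)/def2-SVP, 5.2 eV.

The geometry of the saddle point is the next question. The transition state is exo, and its reacting atoms form a ring of six atoms. The optimised structures give C9-C5 measuring 1.57 Å at the product end of the path and C9-C5 measuring 1.81 Å at the transition state. The forecast of 2.05 Å for C9-C5 turned out 0.24 Å too long. The carbon-oxygen bond shows C1-O6 measuring 1.45 Å at the product end of the path and C1-O6 measuring 2.06 Å at the transition state. The forecast of 2.45 Å for C1-O6 turned out 0.39 Å too long.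

Bonding and charge at the same point remain. Bond orders are Wiberg bond orders in the IAO basis and charges are IAO charges, at B3LYP-D3(BJ)/def2-SVP. Within the old ring, the saddle point carries a bond order of 1.48 for C2-C7 at the transition state, a bond order of 1.12 for C9-C2 and a bond order of 1.30 for C7-C1. The carbonyl group has a bond order of 1.33 for C5-O6. Between the partners, partner A has given up 0.33 e of charge at the transition state, and partner B has taken up 0.33 e of charge at the transition state. Along the path the bonds change in one stage. For the two new bonds, C9-C5 has covered 67% of the way to its product bond order at the transition state, and C1-O6 has covered 38% of the way to its product bond order. On average the two forming bonds stand at 53% of their change in bond order. The blind forecast that the transition state would be central holds: the saddle point is central.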